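Before any energy, the drawing, since that is all that can be trusted unaided: `FC(F)(F)[c:6]1[n:9][n:5][n:7](C2OCCO2)[n:2]1>>FC(F)(F)[C:6]#[N+:2][N-:7]C1OCCO1.[N:9]#[N:5]`. The ring on the left holds one carbon and four nitrogens. C6 carries the trifluoromethyl group. N7 carries a second five-membered ring, made of two oxygens and three carbons and attached through the carbon that stands between the two oxygens. N2 lies between these two substituted ring atoms, while N9 and N5 carry no substituent at all: N9 is bonded to C6, and N5 to N7.

The step drawn here, read from left to right, is a loss of dinitrogen from a 2,5-disubstituted tetrazole to a nitrile imine.

What has to happen for the right side to appear? Two ring bonds break, C6-N9 and N7-N5. N5 and N9 leave as a molecule drawn with a triple bond. What remains is `FC(F)(F)[C:6]#[N+:2][N-:7]C1OCCO1`, with C6-N2 drawn as a triple bond, a positive formal charge on N2 and a negative one on N7.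

The saddle point and the minima on both sides were optimised at B3LYP-D3(BJ)/def2-SVP, and every other level here is a single-point energy on those structures. A sceptic has two questions to put. How high is the saddle point at the level that located it? And how high is it at each of the other levels?

What follows is electronic energy at B3LYP-D3(BJ)/def2-SVP in the gas phase wherever nothing else is named, with each barrier counted from the minimum at the reactant end of the path. For the level that located the saddle point, the calculation finds a barrier in electronic energy above the minimum at the reactant end of the path at B3LYP-D3(BJ)/def2-SVP in the gas phase that comes to 42.7 kcal/mol. The first single point brings a barrier in electronic energy above the minimum at the reactant end of the path at M06-2X/6-311+G(d,p)//B3LYP-D3(BJ)/def2-SVP in the gas phase that comes to 49.5 kcal/mol. The second returns a barrier in electronic energy above the minimum at the reactant end of the path at ωB97M-V/def2-TZVP//B3LYP-D3(BJ)/def2-SVP in the gas phase that comes to 49.9 kcal/mol. The third returns a barrier in electronic energy above the minimum at the reactant end of the path at ωB97X-D/def2-SVP//B3LYP-D3(BJ)/def2-SVP in the gas phase that comes to 53.7 kcal/mol.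

The two ends of the path need a question of their own: how much energy lies between the two minima? The level of the geometry answers with a reaction energy in electronic energy between the minima at the two ends of the path at B3LYP-D3(BJ)/def2-SVP in the gas phase that comes to 20.4 kcal/mol. The first single point yields a reaction energy in electronic energy between the minima at the two ends of the path at M06-2X/6-311+G(d,p)//B3LYP-D3(BJ)/def2-SVP in the gas phase that comes to 20.3 kcal/mol. The second yields a reaction energy in electronic energy between the minima at the two ends of the path at ωB97M-V/def2-TZVP//B3LYP-D3(BJ)/def2-SVP in the gas phase that comes to 22.0 kcal/mol. The third yields a reaction energy in electronic energy between the minima at the two ends of the path at ωB97X-D/def2-SVP//B3LYP-D3(BJ)/def2-SVP in the gas phase that comes to 28.9 kcal/mol.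

One thing remains to be pinned down: how large is the gap between each barrier and the barrier at the level of the geometry? For the first single point, going from B3LYP-D3(BJ)/def2-SVP to M06-2X/6-311+G(d,p)//B3LYP-D3(BJ)/def2-SVP, in electronic energy in the gas phase, raises the barrier, counted from the minimum at the reactant end of the path, by 6.8 kcal/mol. For the second, going from B3LYP-D3(BJ)/def2-SVP to ωB97M-V/def2-TZVP//B3LYP-D3(BJ)/def2-SVP, in electronic energy in the gas phase, raises the barrier, counted from the minimum at the reactant end of the path, by 7.2 kcal/mol. And for the third, going from B3LYP-D3(BJ)/def2-SVP to ωB97X-D/def2-SVP//B3LYP-D3(BJ)/def2-SVP, in electronic energy in the gas phase, raises the barrier, counted from the minimum at the reactant end of the path, by 11.0 kcal/mol.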